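At the reactant end of the path stands `CO[C@@:7]12[CH:10]=[CH:1][C@@H:3]([C:8](=O)[O:4]1)[C:9](SC)=[CH:11]2`, and the step as a whole is drawn as `CO[C@@:7]12[CH:10]=[CH:1][C@@H:3]([C:8](=O)[O:4]1)[C:9](SC)=[CH:11]2>>CO[c:7]1[cH:10][cH:1][cH:3][c:9](SC)[cH:11]1.O=[C:8]=[O:4]`. The step drawn here, read from left to right, is a retro-Diels-Alder loss of carbon dioxide from the bicyclic adduct of a 2-pyrone and an alkyne.

The reactant holds a six-membered carbon ring, spanned by a two-atom lactone bridge. The ring atoms run C7, C10, C1, C3, C9, C11 and back to C7. The bridge consists of C8 and O4: C8 is bonded to C3 and carries the carbonyl oxygen, and O4 is bonded to C7. C3 and C7 are the two bridgeheads. C7 also carries the methoxy group, and C9, next to C3, carries the methylthio group. Double bonds join C1 to C10 and C9 to C11. C3 carries a hydrogen atom, and C7 has none.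

Two bonds break in the step as drawn, C3-C8 and C7-O4. Of the two, C3-C8 is a carbon-carbon bond and C7-O4 a carbon-oxygen bond. The bridge leaves as carbon dioxide, `O=[C:8]=[O:4]`, and the carbon ring stays behind as the benzene ring of `CO[c:7]1[cH:10][cH:1][cH:3][c:9](SC)[cH:11]1`, where C11 stands between the carbons that bear the methoxy and methylthio groups. The carbonyl oxygen on C8 is the second oxygen of the carbon dioxide, beside O4.

Two conventions serve for what comes next. Here, the bond orders are of Wiberg's kind, in the IAO basis and the charges are IAO charges. Barriers are counted from the minimum at the reactant end of the path; unless something else is named they are given in electronic energy, in the gas phase, at B3LYP-D3(BJ)/def2-SVP.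

Look at C3-C8 and C7-O4 in the calculation: 2% into the stretch of the path in which the bonds change, the electronic energy at B3LYP-D3(BJ)/def2-SVP in the gas phase stands at 1.8 kcal/mol above the minimum at the reactant end of the path; C3-C8 is 1.56 Å long (bond order 0.89), C7-O4 is 1.59 Å long (0.73).

How high is the barrier? The calculation gives a barrier in electronic energy above the minimum at the reactant end of the path at B3LYP-D3(BJ)/def2-SVP in the gas phase that comes to 4.8 kcal/mol. Beside it stands a barrier in electronic energy above the minimum at the reactant end of the path at ωB97M-V/def2-TZVP//B3LYP-D3(BJ)/def2-SVP in the gas phase that comes to 8.6 kcal/mol.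

Where on the path does the transition state lie? The transition state comes at 26% of the stretch of the path in which the bonds change. Judged by how far the bond changes have come at the transition state, 28% on average (under 40% early, over 60% late), the transition state is early; the per cent of the stretch says where it lies on the way, which is another measure. Look again at C3-C8 and C7-O4 there: 26% into the stretch of the path in which the bonds change, the electronic energy at B3LYP-D3(BJ)/def2-SVP in the gas phase stands at 4.8 kcal/mol above the minimum at the reactant end of the path; C3-C8 is 1.62 Å long (bond order 0.79), C7-O4 is 1.88 Å long (0.45).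

At 26% of that stretch the path is not yet at its end: the energy there lies 57.1 kcal/mol above the minimum at the product end of the path. The step has a -52.3 kcal/mol reaction energy in electronic energy between the minima at the two ends of the path at B3LYP-D3(BJ)/def2-SVP in the gas phase.

Do C3-C8 and C7-O4 break together or one after the other? Along the path C3-C8 lags behind C7-O4. The path runs in one stage. At the transition state, C3-C8 is less advanced than C7-O4. C7-O4 reaches half of its change at 29% of the stretch of the path in which the bonds change, and C3-C8 reaches half of its change at 59% of that stretch.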